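`C[N-:8][N+:9]#[C:2]c1cc(F)cc(F)c1.c1csc([CH:1]=[O:7])c1`

The bonds to make are C2-O7 and N8-C1, and the drawing to read them from is `C[N-:8][N+:9]#[C:2]c1cc(F)cc(F)c1.c1csc([CH:1]=[O:7])c1>>C[N:8]1[N:9]=[C:2](c2cc(F)cc(F)c2)[O:7][C@@H:1]1c1cccs1`. As drawn, from left to right, this step is a 1,3-dipolar cycloaddition of a nitrile imine to a carbonyl group. The left side holds two molecules. One is the nitrile imine, a chain of three atoms, C2, N9 and N8, with a triple bond between C2 and N9 and a single bond between N9 and N8. N9 carries the positive formal charge and N8 the negative one. N8 also bears a methyl group. C2 bears a phenyl ring with two fluorine atoms, each meta to C2. The other molecule is an aldehyde: C1 carries a hydrogen, is double-bonded to O7, and is attached to a thiophene ring at the ring carbon next to sulfur. The right side holds one molecule, which has a new ring of five atoms: O7, C1, N8, N9 and C2. C2-O7 joins the carbon end of the nitrile imine to the aldehyde oxygen, and N8-C1 joins its nitrogen end to the aldehyde carbon. No pair of atoms loses its link entirely on the product side. C2-N9 drops to a double bond, and O7-C1 drops to a single bond. The formal charges on N8 and N9 are gone from the drawing of the product. C2 now bears O7, N9 and the difluorophenyl ring. N8 bears the methyl group, N9 and C1. C1 bears a hydrogen, O7, N8 and the thiophene ring, four different partners, and the product is drawn with one configuration at this carbon. The geometries come from B3LYP-D3(BJ)/def2-SVP and stay the same at both levels; a reaction energy is the difference between the separate, relaxed molecules of the two sides; electronic energies in the gas phase are used throughout. This step's reaction energy is -55.7 kcal/mol at M06-2X/def2-TZVP and -58.7 kcal/mol at ωB97M-V/def2-TZVP, a shift of -3.0 kcal/mol. For this class (80 counted steps), the median shift is -2.0 kcal/mol and eight of ten fall between -3.3 kcal/mol and -1.4 kcal/mol; among those counted, this step lies inside that span. On a further step of the class, its reaction energy at M06-2X/def2-TZVP less 2.0 kcal/mol stands for the one at ωB97M-V/def2-TZVP, usually to within 1.3 kcal/mol, that span's farthest reach from its median; what the margin covers is the shift's spread among the counted steps, not the error of either level; 1.3 kcal/mol of margin on a median of 2.0 kcal/mol is more than half: what carries to a further step is the direction of the shift more than its size. Applied to this step, the rule turns -55.7 kcal/mol into -57.7 kcal/mol (less 2.0 kcal/mol), against -58.7 kcal/mol at ωB97M-V/def2-TZVP, 1.0 kcal/mol away, inside the margin; if the 2.0 kcal/mol is left out, the gap comes to 3.0 kcal/mol.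

How often such an estimate holds was counted on some computed cases of the class; for further cases it may hold less often.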